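The reactant side of `C=[C:5](/[N:8]=[N:4]/N)[CH:9]=O>>C=[C:5]=[N:8][N:4](N)[CH:9]=O` is one open chain. A terminal methylene group is doubly bonded to a carbon that also carries a formyl group and the first nitrogen of a three-nitrogen chain ending in an amino group. As drawn, C9-N4 forms and C5-C9 breaks, and the formyl group passes from carbon to nitrogen.

Atom by atom, the IAO charge, at B3LYP-D3(BJ)/def2-SVP, in e at the reactant end of the path, then at the transition state, then at the product end: C9 0.23, 0.22, 0.30; C5 0.05, -0.01, 0.15; N8 -0.23, -0.17, -0.17; N4 -0.04, 0.12, 0.01.

N4 is the middle nitrogen of the chain, placed between N8 and the amino group, and it is the atom to which the formyl carbon becomes attached; at the transition state N4 is more positive than at the reactant end of the path, by 0.16 e, and than at the product end, by 0.11 e.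

The Wiberg bond orders (IAO basis, at B3LYP-D3(BJ)/def2-SVP) of the bonds that change, again at the reactant end of the path, the transition state and the product end: C9-N4 0.01, 0.79, 1.11; C5-C9 1.00, 0.44, 0.01; C5-N8 1.10, 1.36, 1.96; N8-N4 1.67, 1.41, 1.03.

A synchronicity of 1 would mean that the bonds that form or break (C9-N4 and C5-C9) have all gone through the same share of their change in bond order at the transition state; it is 0.89, and the bonds that only change their order are not counted in it.

The reacting atoms C5, N8, N4 and C9 form a ring of four atoms at the transition state. C5-C9 is the bond that ties the formyl carbon to the substituted alkene carbon, and C5-C9 makes up 75% of the stretching of the two forming and breaking bonds in the transition state's imaginary mode (554i cm-1): the largest share.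

Two of the changing bonds end at N4, one to the formyl carbon C9 and one to its neighbour N8 in the chain. The Wiberg orders of an atom's own changing bonds, summed at the reactant end of the path, then at the transition state, then at the product end: N4 (C9-N4 and N8-N4): 1.68, 2.20, 2.14, with a value at the transition state that is neither its lowest nor its highest by as much as 0.10.

Of every 100 labelled nitrogen and oxygen atoms, in the steps computed for this set as this one was, that have two or more changing bonds and are more positive at the transition state than at either end of the path, the sum of these bonds' orders is highest at the transition state, by 0.10 or more against both ends, in 97, neither highest nor lowest by that much in 2, and lowest in 1; N4 is one of the 2 in which it is neither.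

For the passage of the formyl group from C5 to N4 through this four-membered ring, the calculation gives a barrier in electronic energy above the minimum at the reactant end of the path at ωB97M-V/def2-TZVP//B3LYP-D3(BJ)/def2-SVP in the gas phase that comes to 63.1 kcal/mol.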